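`C[N+:4]([CH-:3][C:1](C(F)(F)F)=[CH2:7])=[CH2:6]>>C[N:4]1[CH:3]=[C:1](C(F)(F)F)[CH2:7][CH2:6]1`

`C[N+:4]([CH-:3][C:1](Cl)=[CH2:7])=[CH2:6]>>C[N:4]1[CH:3]=[C:1](Cl)[CH2:7][CH2:6]1`

Each of the two reactions drawn here, read from left to right, is a 1,5-electrocyclisation of a C-vinyl azomethine ylide.

The trifluoromethyl member carries a trifluoromethyl group on C1, and the chloro member carries a chlorine atom at that position; this is the single change between the two structures. Each reactant is an open chain of five heavy atoms, C6, N4, C3, C1 and C7, with a methyl group as a further substituent on N4. C6 is a methylene end joined by a double bond to N4, which bears a positive formal charge. C3 carries one hydrogen and a negative formal charge and links N4 to C1. C1 is joined by a double bond to C7, the second methylene end. In both reactions the two methylene ends join as the new bond C6-C7 forms. In the same step, N4-C6 drops to a single bond, C1-C7 drops to a single bond, and C3-C1 rises to a double bond. The varied group sits next to the new bond: its carbon C1 is directly bonded to C7, one end of C6-C7. Each product is a neutral five-membered ring of four carbons and one nitrogen, with a methyl group on the nitrogen. The ring holds one carbon-carbon double bond, and the trifluoromethyl group or the chlorine atom stands on one of its carbons.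

A barrier means, for both members, the height above the reactant at its lowest located minimum; the geometries come from the gas phase for both media; two barriers that lie 1.0 kcal/mol or less apart count as too close to call; the numbers compared are electronic energies at B3LYP-D3(BJ)/def2-SVP.

For the trifluoromethyl member the barrier in the gas phase is 9.8 kcal/mol, for the chloro member it is 10.6 kcal/mol: the two lie 0.8 kcal/mol apart, too close to call.

The trifluoromethyl member comes to a barrier of 9.8 kcal/mol in a conductor-like polarizable continuum model of acetonitrile, the chloro member to one of 11.0 kcal/mol; between the two lies a gap of 1.2 kcal/mol, the trifluoromethyl member being the lower.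

From the gas phase to the conductor-like model of acetonitrile the trifluoromethyl member's barrier moves by 0.0 kcal/mol and the chloro member's by +0.4 kcal/mol: the gap (the chloro member's barrier less the trifluoromethyl member's) goes from +0.8 kcal/mol to +1.2 kcal/mol and so moves by 0.4 kcal/mol.

For the 123 pairs counted in this class, which 79 reactions make up, 0.3 kcal/mol is the median size of a barrier's move and 0.2 kcal/mol that of a gap's; eight of ten gaps move by 1.0 kcal/mol or less; of the 61 pairs whose gap is called in the gas phase, the order is kept in the conductor-like model of acetonitrile by 44, turned round by none and too close to call for 17; the count holds this pair too.

Turning to a further pair of the class, carry the gap over from the gas phase to the conductor-like model of acetonitrile unchanged and allow 1.0 kcal/mol, which covers eight cases of ten; a barrier by itself moves by 0.3 kcal/mol in the median, more than a gap (0.2 kcal/mol) but less than twice as far; none of these numbers says how accurate the continuum model is.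

This pair's own move of the gap, 0.4 kcal/mol, lies within the 1.0 kcal/mol of eight in ten; in the gas phase the two are too close to call; in the conductor-like model of acetonitrile the trifluoromethyl member has the lower barrier.

How often such an estimate holds was counted on some computed cases of the class; for further cases it may hold less often.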